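A forecaster who is shown only the drawn structures of `C1OC[CH:3]1[C:1]#[N:8]>>C1OC[CH:3]1[N+:8]#[C-:1]` can read the connectivity and the list of bonds that change; energies, distances and charges are hidden. The reactant `[N:8]#[C:1][CH:3]1COC1` carries a cyano group on C3, a carbon of a four-membered ring that also holds one oxygen atom. The product `[C-:1]#[N+:8][CH:3]1COC1` carries the same two atoms turned round, with N8 on C3 and a formal negative charge on C1. Two bonds change in this step. C1-C3 breaks. N8-C3 forms. The three reacting atoms C1, C3 and N8 make up a ring of three atoms at the transition state, and the four ring bonds of the cyclic ether are drawn alike on both sides.

The forecaster pictured the cyano unit turning in place while it stays attached side-on to C3. It reasoned that such an arrangement would separate charge, with cationic character on C3 and anionic character on the migrating unit. The forecaster argued that a carbon with two carbon neighbours should carry this cationic character with some ease. It thought that the ring oxygen would withdraw only weakly at its distance, and that its lone pairs could lend no direct help. The ring itself was expected to stay a spectator. The forecaster reasoned that the product would lie above the reactant, so the barrier was expected to contain that difference and an intrinsic part on top. On the same ground the transition state was expected to be late. The breaking bond should then be stretched beyond a single bond, and the forming contact was guessed to be the shorter of the two.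

The geometry comes before the energy. In the calculation, the path has a single stage. The reactant minimum has C1-C3 measuring 1.45 Å at the reactant end of the path, and the other minimum has N8-C3 measuring 1.41 Å at the product end of the path. The saddle point shows N8-C3 at 1.84 Å and C1-C3 at 1.77 Å at the transition state. The guess that the forming contact would be the shorter of the two does not hold. A note on the population analysis: the charges are IAO charges and the bond orders are of Wiberg's kind, in the IAO basis, at B3LYP-D3(BJ)/def2-SVP. The calculation gives a bond order of 0.55 for C1-C3 at the transition state and a bond order of 0.44 for N8-C3. Expressed as progress, the two forming and breaking bonds have made 46% of their change in bond order on average. The charges speak to the picture of charge separation. The calculation gives C3 with a charge of -0.17 e at the reactant end of the path and C1 with a charge of 0.12 e. At the saddle point it gives C3 with a charge of -0.02 e at the transition state, C1 with a charge of -0.07 e and N8 with a charge of -0.20 e.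

How high is the climb? On the convention of the energies, what follows is electronic energy at ωB97M-V/def2-TZVP on geometries from B3LYP-D3(BJ)/def2-SVP in the gas phase wherever nothing else is named, with each barrier counted from the minimum at the reactant end of the path. The calculation gives a reaction energy of 19.5 kcal/mol in electronic energy between the minima at the two ends of the path at ωB97M-V/def2-TZVP//B3LYP-D3(BJ)/def2-SVP in the gas phase. For the climb to the saddle point, on this one geometry the barrier in electronic energy above the minimum at the reactant end of the path in the gas phase comes to 64.1 kcal/mol at B3LYP-D3(BJ)/def2-SVP, 59.4 kcal/mol at M06-2X/def2-TZVP and 58.6 kcal/mol at ωB97M-V/def2-TZVP.

The guesses can now be taken one by one. On the height: the blind forecast of 58.0 kcal/mol for the barrier in electronic energy above the minimum at the reactant end of the path at ωB97M-V/def2-TZVP//B3LYP-D3(BJ)/def2-SVP in the gas phase came out 0.6 kcal/mol too low, which counts as a hit. On the forming bond: the blind forecast of 1.83 Å for N8-C3 at the transition state came out 0.01 Å too short, which counts as a hit. On the breaking bond: the forecast of 1.90 Å for C1-C3 came out 0.13 Å too long, which counts as a hit. On the place of the saddle point along the path: the blind forecast that the transition state would be late does not hold: this is a central transition state.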